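`CCC(=O)[C:7](/[CH:1]=[CH:3]\[CH:8]=[CH2:6])=[C:10]=[O:2]`

I begin with what is drawn. C10 is the central carbon of a ketene, bonded to O2 and to C7. C7 carries a propanoyl group and also the dienyl chain. That chain runs through C1, C3 and C8 and stops at C6, a methylene end. So the ketene carbon C10 and the methylene end C6 are the two atoms to watch.

The reaction as drawn is `CCC(=O)[C:7](/[CH:1]=[CH:3]\[CH:8]=[CH2:6])=[C:10]=[O:2]>>CCC(=O)[C:7]1=[CH:1][CH:3]=[CH:8][CH2:6][C:10]1=[O:2]`.

As drawn, from left to right, this step is a six-electron ring closure of a dienylketene to a cyclohexa-2,4-dienone.

I read the bonds off the two sides. C10-C6 is the new bond. It closes a six-membered ring of C7, C1, C3, C8, C6 and C10. C7-C1 rises to a double bond. C3-C8 rises to a double bond. C10-C7 drops to a single bond. C1-C3 drops to a single bond. C8-C6 drops to a single bond. The propanoyl group stays on C7.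

That settles the structures. Now the energies. The saddle point and the minima on both sides were optimised at B3LYP-D3(BJ)/def2-SVP. Every other level here is a single point on those geometries. I have three open questions. What does each other level do to the barrier? How high is the barrier at each level? What is the reaction energy at each level?

What follows is electronic energy at B3LYP-D3(BJ)/def2-SVP in the gas phase wherever nothing else is named, with each barrier counted from the reactant at its lowest located minimum.

I take the shifts one level at a time and commit to each. I begin with this one: in electronic energy in the gas phase, the change from B3LYP-D3(BJ)/def2-SVP to B3LYP/6-31G(d)//B3LYP-D3(BJ)/def2-SVP raises the barrier, counted from the reactant at its lowest located minimum, by 1.3 kcal/mol. Next, in electronic energy in the gas phase, the change from B3LYP-D3(BJ)/def2-SVP to M06-2X/6-31G(d)//B3LYP-D3(BJ)/def2-SVP moves the barrier, counted from the reactant at its lowest located minimum, by 0.9 kcal/mol, which counts as about the same. I note that and change level again. Here, in electronic energy in the gas phase, the change from B3LYP-D3(BJ)/def2-SVP to PBE0-D3(BJ)/def2-SVP//B3LYP-D3(BJ)/def2-SVP moves the barrier, counted from the reactant at its lowest located minimum, by 0.9 kcal/mol, which counts as about the same. Two levels remain. For the first of them, in electronic energy in the gas phase, the change from B3LYP-D3(BJ)/def2-SVP to ωB97M-V/def2-TZVP//B3LYP-D3(BJ)/def2-SVP raises the barrier, counted from the reactant at its lowest located minimum, by 2.3 kcal/mol. For the second, in electronic energy in the gas phase, the change from B3LYP-D3(BJ)/def2-SVP to ωB97X-D/6-311+G(d,p)//B3LYP-D3(BJ)/def2-SVP raises the barrier, counted from the reactant at its lowest located minimum, by 2.4 kcal/mol.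

That answers the first question. Now I want the barriers themselves, in the same order of levels. Keeping the structures of the saddle point and of the minima on both sides as B3LYP-D3(BJ)/def2-SVP gave them, the barrier in electronic energy above the reactant at its lowest located minimum in the gas phase is 10.8 kcal/mol at B3LYP-D3(BJ)/def2-SVP, 12.1 kcal/mol at B3LYP/6-31G(d), 11.7 kcal/mol at M06-2X/6-31G(d), 9.9 kcal/mol at PBE0-D3(BJ)/def2-SVP, 13.1 kcal/mol at ωB97M-V/def2-TZVP and 13.2 kcal/mol at ωB97X-D/6-311+G(d,p).

One question is left, and it concerns the two ends of the step. What energy separates the open chain from the ring? The step comes with a -23.3 kcal/mol reaction energy in electronic energy between the separate, relaxed molecules of the two sides at B3LYP-D3(BJ)/def2-SVP in the gas phase. Next in line stands a -22.8 kcal/mol reaction energy in electronic energy between the separate, relaxed molecules of the two sides at B3LYP/6-31G(d)//B3LYP-D3(BJ)/def2-SVP in the gas phase. After that comes a -26.4 kcal/mol reaction energy in electronic energy between the separate, relaxed molecules of the two sides at M06-2X/6-31G(d)//B3LYP-D3(BJ)/def2-SVP in the gas phase. Then I write down a -27.6 kcal/mol reaction energy in electronic energy between the separate, relaxed molecules of the two sides at PBE0-D3(BJ)/def2-SVP//B3LYP-D3(BJ)/def2-SVP in the gas phase. The next entry is a -24.0 kcal/mol reaction energy in electronic energy between the separate, relaxed molecules of the two sides at ωB97M-V/def2-TZVP//B3LYP-D3(BJ)/def2-SVP in the gas phase. I close the list with a -24.5 kcal/mol reaction energy in electronic energy between the separate, relaxed molecules of the two sides at ωB97X-D/6-311+G(d,p)//B3LYP-D3(BJ)/def2-SVP in the gas phase.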